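In `C1CCc2c(nc(C=O)cc2)N1C(N(c1[c:9]c(C2CCOCC2)c(cn1)C#N)C[CH:1]=[CH2:2])=O>>C(#N)c1cnc2[c:9]([C@H:1](CN2C(N2c3nc(ccc3CCC2)C=O)=O)[CH2:2])c1C1CCOCC1`, C9 is the ring carbon that carries the unpaired electron. It stands between two substituted carbons of its pyridine ring: one bears a tetrahydropyran ring, the other a nitrogen. A cyano group stands on the next ring carbon beyond the tetrahydropyran. The nitrogen holds a urea carbonyl and an allyl group, whose methylene carbon is joined to C1, and C1 is double-bonded to the terminal carbon C2. The second nitrogen of the urea belongs to a ring fused to another pyridine ring, which bears an aldehyde group.

As drawn, the step is a closure of a five-membered ring by an aryl radical onto an allyl group.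

Which bonds change between the two drawings? C1-C9 forms and closes the new ring, and C2-C1 becomes a single bond. In the product the unpaired electron stands on C2, a methylene end outside the new ring.

How close are C1 and C9 at the transition state, and how long is C2-C1 there? The transition state has a C1-C9 separation of 2.30 Å at the saddle point and a C2-C1 distance of 1.35 Å at the saddle point. Beside these stand a C2-C1 distance of 1.32 Å in the path's first minimum, a C1-C9 distance of 1.53 Å at the path's product end and a C2-C1 distance of 1.49 Å at the product end.

How high is the barrier to this ring closure, and where does the step finish in energy? Numbers mean gas-phase electronic energy, counted from the reactant-side minimum. OrbMol v2 (a neural network potential) gave both energies and geometries. The ring closure has a barrier that comes to 3.7 kcal/mol. For the whole step the calculation finds a reaction energy that comes to -30.7 kcal/mol from start to end of the path. The barrier comes from one starting conformer. The potential mimics ωB97M-V with def2-TZVPD.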